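In `C[N-:5][N+:3]#[C:4]C(F)(F)F` the terminal carbon C4 carries a trifluoromethyl group, while the terminal nitrogen N5 carries a methyl group and a formal negative charge. In `C/[CH:7]=[CH:2]\[N+](=O)[O-]` C2 bears the nitro group and C7 bears a methyl group, the two groups standing cis across the double bond. The whole step, as drawn, is `C[N-:5][N+:3]#[C:4]C(F)(F)F.C/[CH:7]=[CH:2]\[N+](=O)[O-]>>C[N:5]1[N:3]=[C:4](C(F)(F)F)[C@@H:2]([N+](=O)[O-])[C@H:7]1C`. As drawn, from left to right, this step is a 1,3-dipolar cycloaddition of a nitrile imine to an alkene. C4-C2 and N5-C7 form, C2-C7 drops to a single bond, N3-C4 drops from a triple to a double bond, and the product carries a five-membered ring.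

From the structures one would expect the nitro group to make C7 the electrophilic end of the alkene, facing the nucleophilic N5. The forecaster thought the trifluoromethyl group should weaken this match slightly. It expected the cis methyl and nitro groups to add some cost at the transition state. The forecaster judged the dipole very reactive and expected it to bend toward the ring at small penalty. The forecaster reasoned that two new single bonds replace one pi bond of each partner, and that the formal charges of the dipole disappear in the ring. It expected a negative reaction energy on these grounds.

For the height of the saddle point, here the level is ωB97M-V/def2-TZVP//B3LYP-D3(BJ)/def2-SVP in the gas phase, energies are told in electronic energy and a barrier is measured from the separated molecules, save where something else is named. The calculation finds a 6.6 kcal/mol barrier at ωB97M-V/def2-TZVP//B3LYP-D3(BJ)/def2-SVP in the gas phase, in electronic energy, above the separated molecules. The blind forecast of 9.5 kcal/mol for the barrier in electronic energy above the separated molecules at ωB97M-V/def2-TZVP//B3LYP-D3(BJ)/def2-SVP in the gas phase lies 2.9 kcal/mol over the calculated value.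

Zero-point energy enters next, with a 7.7 kcal/mol barrier at ωB97M-V/def2-TZVP//B3LYP-D3(BJ)/def2-SVP in the gas phase, in electronic energy with zero-point energy, above the separated molecules. The enthalpy of activation is the enthalpy of the transition state minus that of the starting molecules, which adds zero-point and thermal energy to the electronic energy. For this quantity the computed value is a 7.2 kcal/mol barrier at ωB97M-V/def2-TZVP//B3LYP-D3(BJ)/def2-SVP in the gas phase, in enthalpy, above the separated molecules. The free energy brings a 22.4 kcal/mol barrier at ωB97M-V/def2-TZVP//B3LYP-D3(BJ)/def2-SVP in the gas phase, in free energy (harmonic, 1 atm), above the separated molecules. Treating the low modes after Grimme gives a 22.1 kcal/mol barrier at ωB97M-V/def2-TZVP//B3LYP-D3(BJ)/def2-SVP in the gas phase, in free energy (low modes after Grimme, 1 atm), above the separated molecules. The standard state comes last, with a 20.5 kcal/mol barrier at ωB97M-V/def2-TZVP//B3LYP-D3(BJ)/def2-SVP in the gas phase, in free energy (harmonic, 1 M), above the separated molecules and a 20.3 kcal/mol barrier at ωB97M-V/def2-TZVP//B3LYP-D3(BJ)/def2-SVP in the gas phase, in free energy (low modes after Grimme, 1 M), above the separated molecules.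

The count can also start from the complex that the two partners form. From there the calculation has a 10.4 kcal/mol barrier at ωB97M-V/def2-TZVP//B3LYP-D3(BJ)/def2-SVP in the gas phase, in electronic energy, above the complex of the two partners. The free-energy count from the same start yields a 15.2 kcal/mol barrier at ωB97M-V/def2-TZVP//B3LYP-D3(BJ)/def2-SVP in the gas phase, in free energy (harmonic, 1 atm), above the complex of the two partners. How far apart do the two zeros lie? Counted from the complex of the two partners the barrier in electronic energy at B3LYP-D3(BJ)/def2-SVP in the gas phase is 6.1 kcal/mol higher than counted from the separated molecules. Keep basis-set superposition in mind: with a double-zeta basis, partners that sit close use each other's basis functions, so the complex and the saddle point both come out a few kcal/mol too low relative to the separated molecules.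

Now the far end of the path. The step has a reaction energy of -69.7 kcal/mol at ωB97M-V/def2-TZVP//B3LYP-D3(BJ)/def2-SVP in the gas phase, in electronic energy, between the minima at the two ends of the path. The two sides show a reaction energy of -73.5 kcal/mol at ωB97M-V/def2-TZVP//B3LYP-D3(BJ)/def2-SVP in the gas phase, in electronic energy, between the separate, relaxed molecules of the two sides. The blind forecast of -50.0 kcal/mol for the reaction energy in electronic energy between the separate, relaxed molecules of the two sides at ωB97M-V/def2-TZVP//B3LYP-D3(BJ)/def2-SVP in the gas phase lies 23.5 kcal/mol over the calculated value.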